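Look at the reactant `O[CH2:8][N+:1]([O-:6])=[CH2:4]` and take stock of what sits where. N1 carries three neighbours: the oxide oxygen O6, the terminal methylene carbon C4 through a double bond, and the carbon C8, which itself bears a hydroxyl group. In the product `O[CH2:8][CH2:4][N:1]=[O:6]` the same C8 is attached to C4. What has to happen? C8-N1 breaks and C8-C4 forms, so the hydroxymethyl group moves from nitrogen to the neighbouring carbon. As drawn, C4-N1 drops to a single bond and N1-O6 rises to a double bond. C8, N1 and C4 make a three-membered ring at the saddle point, with O6 outside it.

How would you size this up from the drawing alone? The forecaster reasoned that a saturated carbon would have to pass through a bridged arrangement over the carbon-nitrogen bond. It reasoned that neither end of that bond would welcome the migrating group, and that the hydroxyl group would give only weak help. The forecaster concluded that the climb should be that of a hard alkyl shift. It pictured C8 closer to the nitrogen it leaves than to the carbon it joins. The forecaster judged that the breaking bond would have given up much of its strength, while the forming bond would have collected only a fraction of its own.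

Now to the optimised saddle point, which has C8-C4 at 2.28 Å and C8-N1 at 2.08 Å at the transition state. For the new bond, the forecast of 2.10 Å for C8-C4 was 0.18 Å too short. The forecast of 1.95 Å for C8-N1 was 0.13 Å too short, which counts as a hit.

How far has each bond come? A convention is needed to answer: charges are IAO charges and bond orders are Wiberg bond orders in the IAO basis, at B3LYP-D3(BJ)/def2-SVP. In these terms C8-N1 stands at 67% of its change in bond order at the transition state, and C8-C4 stands at 33% of its change in bond order. On the question of which of the two has travelled further, the blind forecast that C8-N1 would be further along than C8-C4 at the transition state holds: C8-N1 is further along than C8-C4 at the transition state. As for the place of this point on the path, the saddle point is central.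

What about the height? One word on bookkeeping: unless something else is named, an energy here is an electronic energy at M06-2X/def2-TZVP on geometries from B3LYP-D3(BJ)/def2-SVP in the gas phase, and a barrier is counted from the minimum at the reactant end of the path. The calculation finds a 58.4 kcal/mol barrier in electronic energy above the minimum at the reactant end of the path at M06-2X/def2-TZVP//B3LYP-D3(BJ)/def2-SVP in the gas phase. Set against that number, the blind forecast of 55.0 kcal/mol for the barrier in electronic energy above the minimum at the reactant end of the path at M06-2X/def2-TZVP//B3LYP-D3(BJ)/def2-SVP in the gas phase was 3.4 kcal/mol too low. Where does the step end? The nitroso product is reached with a 4.2 kcal/mol reaction energy in electronic energy between the minima at the two ends of the path at M06-2X/def2-TZVP//B3LYP-D3(BJ)/def2-SVP in the gas phase.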